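For a bench chemist the job is plain: to get across `C[C:6]1=[N+:2]([O-:1])CCC1.C/[CH:9]=[CH:8]/[N+](=O)[O-]>>C[C@:6]12CCC[N:2]1[O:1][C@@H:9](C)[C@@H:8]2[N+](=O)[O-]`, I have to make two bonds, C6-C8 and O1-C9. Nothing leaves the molecules, and no bond is drawn as breaking outright. C6-N2 drops to a single bond, and C8-C9 drops to a single bond. As drawn, from left to right, this step is a 1,3-dipolar cycloaddition of a nitrone to an alkene.

Now the drawing itself. The ring in `C[C:6]1=[N+:2]([O-:1])CCC1` has five members, with a methyl group on C6 and O1 on N2; N2 carries the positive charge and O1 the negative one. The alkene `C/[CH:9]=[CH:8]/[N+](=O)[O-]` has the nitro group on C8 and a methyl group on C9. In the product `C[C@@H:9]1[O:1][N:2]2CCC[C@:6]2(C)[C@H:8]1[N+](=O)[O-]` a new five-membered ring, made of C6, N2, O1, C9 and C8, shares an edge with the old one.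

The saddle point of this step has the exo shape, and it was optimised, with the minima on both sides, at B3LYP-D3(BJ)/def2-SVP. Every other level here is a single point on those geometries. Before I plan around a barrier, I want two answers. How far does the barrier differ from level to level on these same structures? And what is the reaction energy at each level? The level is B3LYP-D3(BJ)/def2-SVP in the gas phase, the energies are given in electronic energy and a barrier is counted from the separated molecules, unless something else is named.

Take the level that keeps the functional and swaps the basis set. In electronic energy in the gas phase, the change from B3LYP-D3(BJ)/def2-SVP to B3LYP-D3(BJ)/6-31G(d)//B3LYP-D3(BJ)/def2-SVP moves the barrier, counted from the separated molecules, by 0.4 kcal/mol: the two values count as about the same. Then comes another functional on the original basis set. In electronic energy in the gas phase, the change from B3LYP-D3(BJ)/def2-SVP to ωB97X-D/def2-SVP//B3LYP-D3(BJ)/def2-SVP raises the barrier, counted from the separated molecules, by 1.2 kcal/mol.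

With the shifts in hand, the barriers themselves come next. Level after level on the same structures (the saddle point and the minima on both sides, from B3LYP-D3(BJ)/def2-SVP), the barrier in electronic energy above the separated molecules in the gas phase reads 2.5 kcal/mol at B3LYP-D3(BJ)/def2-SVP, 2.9 kcal/mol at B3LYP-D3(BJ)/6-31G(d) and 3.7 kcal/mol at ωB97X-D/def2-SVP.

Now the product side of the step. The geometry's own level gives a reaction energy of -25.6 kcal/mol between the separate, relaxed molecules of the two sides, in electronic energy at B3LYP-D3(BJ)/def2-SVP in the gas phase. The swapped basis set gives a reaction energy of -26.4 kcal/mol between the separate, relaxed molecules of the two sides, in electronic energy at B3LYP-D3(BJ)/6-31G(d)//B3LYP-D3(BJ)/def2-SVP in the gas phase. The other functional closes the list with a reaction energy of -32.4 kcal/mol between the separate, relaxed molecules of the two sides, in electronic energy at ωB97X-D/def2-SVP//B3LYP-D3(BJ)/def2-SVP in the gas phase.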